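Two new bonds have to be made in `C[C:4]#[N+:2][N-:3]c1ccccc1.c1csc([C:8]#[CH:5])c1>>C[c:4]1[n:2][n:3](-c2ccccc2)[cH:5][c:8]1-c1cccs1`: C4-C8 and N3-C5. As drawn, no pair of bonded atoms comes apart. What has to be checked is which atom meets which. C4 carries the methyl group and N3 carries the phenyl ring, with N2 between them; N2 bears a formal positive charge and N3 a formal negative charge. On the alkyne, C8 carries the thiophene ring and C5 carries a hydrogen. C4 thus meets C8, N3 meets C5, and a five-membered ring closes through C4, N2, N3, C5 and C8. The links C4-N2 and C8-C5, drawn triple on the left, stand inside that ring on the right.

The step drawn here, read from left to right, is a 1,3-dipolar cycloaddition of a nitrile imine to an alkyne.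

What has to be known before a barrier can be read at all? Its structures, to begin with. The saddle point and the minima on both sides were optimised at B3LYP-D3(BJ)/def2-SVP, and the energies at M06-2X/6-311+G(d,p) and ωB97X-D/def2-TZVP are single points on those same structures. A sceptic then has two questions. How high does the saddle point stand above the two separate molecules? And how much of that number belongs to the level used to compute it?

What follows is electronic energy at B3LYP-D3(BJ)/def2-SVP in the gas phase wherever nothing else is named, with each barrier counted from the separated molecules.

The second question comes up for answer ahead of the first, with the structures left untouched. What does the next level do to the barrier?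

With B3LYP-D3(BJ)/def2-SVP as the reference, M06-2X/6-311+G(d,p)//B3LYP-D3(BJ)/def2-SVP gives a barrier, counted from the separated molecules, that is 3.0 kcal/mol higher, in electronic energy in the gas phase.

And the remaining level, on the same structures?

With B3LYP-D3(BJ)/def2-SVP as the reference, ωB97X-D/def2-TZVP//B3LYP-D3(BJ)/def2-SVP gives a barrier, counted from the separated molecules, that is 5.5 kcal/mol higher, in electronic energy in the gas phase.

Those are differences, and a sceptic also wants the barriers themselves, level by level in the same order.

Keeping the structures of the saddle point and of the minima on both sides as B3LYP-D3(BJ)/def2-SVP gave them, the barrier in electronic energy above the separated molecules in the gas phase is 3.6 kcal/mol at B3LYP-D3(BJ)/def2-SVP, 6.6 kcal/mol at M06-2X/6-311+G(d,p) and 9.1 kcal/mol at ωB97X-D/def2-TZVP.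

The far end of the step deserves the same scrutiny. What energy separates the two sides of the reaction, and what does each level make of it? The calculation arrives at a -106.7 kcal/mol reaction energy at B3LYP-D3(BJ)/def2-SVP in the gas phase, in electronic energy, between the separate, relaxed molecules of the two sides. Next stands a -106.3 kcal/mol reaction energy at M06-2X/6-311+G(d,p)//B3LYP-D3(BJ)/def2-SVP in the gas phase, in electronic energy, between the separate, relaxed molecules of the two sides. The remaining level brings a -108.0 kcal/mol reaction energy at ωB97X-D/def2-TZVP//B3LYP-D3(BJ)/def2-SVP in the gas phase, in electronic energy, between the separate, relaxed molecules of the two sides.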